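Exam question: trace the reaction `CC(=O)[C:2]#[N+:3][N-:8]C.Fc1ccc([C:6]#[CH:5])cc1>>CC(=O)[c:2]1[n:3][n:8](C)[c:6](-c2ccc(F)cc2)[cH:5]1` from its reactant end to its product end, and state where the transition state lies and in which order the new bonds change.

Two bonds have to be made, C2-C5 and N8-C6, and the drawing breaks none: C2-N3, N3-N8 and C5-C6 all remain, as bonds of the new ring. The reading starts from the two partners. In `CC(=O)[C:2]#[N+:3][N-:8]C`, C2 carries an acetyl group and is drawn with a triple bond to N3, which bears the formal positive charge. N8 is joined to N3, bears the formal negative charge and carries a methyl group. In `Fc1ccc([C:6]#[CH:5])cc1`, C5 is the terminal alkyne carbon with its hydrogen, and C6 is the alkyne carbon that bears the fluorophenyl ring. The drawing pairs C2 with C5, and N8 with C6. That gives `CC(=O)[c:2]1[n:3][n:8](C)[c:6](-c2ccc(F)cc2)[cH:5]1`, a five-membered ring that runs C2, N3, N8, C6, C5 and back to C2. In this ring the acetyl group stands on C2, the methyl group on N8 and the fluorophenyl ring on C6, while C5 keeps its hydrogen.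

As drawn, from left to right, this step is a 1,3-dipolar cycloaddition of a nitrile imine to an alkyne.

For all that comes next, the level is B3LYP-D3(BJ)/def2-SVP in the gas phase, the energies are given in electronic energy and a barrier is counted from the complex of the two partners, unless something else is named. The bond orders are of Wiberg's kind, in the IAO basis and the charges are IAO charges.

The two distances to read along the path are C2-C5 and N8-C6. 1% into the stretch of the path in which the bonds change, the electronic energy at B3LYP-D3(BJ)/def2-SVP in the gas phase stands at 7.2 kcal/mol above the complex of the two partners; C2-C5 is 2.39 Å long (bond order 0.11), N8-C6 is 3.01 Å long (0.04).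

Where does the transition state lie? The transition state is reached at 9% of the stretch of the path in which the bonds change.

How high does the path reach there? The transition state carries a barrier of 8.2 kcal/mol above the complex of the two partners, in electronic energy at B3LYP-D3(BJ)/def2-SVP in the gas phase. Beside it stands a barrier of 10.7 kcal/mol above the complex of the two partners, in electronic energy at ωB97M-V/def2-TZVP//B3LYP-D3(BJ)/def2-SVP in the gas phase.

How far have the forming bonds come at that point? At the transition state the two forming bonds stand, on average, at 11% of their change in bond order; under 40% counts as early and over 60% as late, so it is early; the per cent of the stretch measures something else, the place on the way.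

Do C2-C5 and N8-C6 change together or one after the other? Along the path C2-C5 changes before N8-C6. The path runs in two stages through a single transition state, with no minimum between them.

Where on the stretch does each of the two bonds reach the middle of its change? C2-C5 is half changed at 25% of the stretch of the path in which the bonds change, and N8-C6 is half changed at 70% of that stretch.

The atoms to look at next are N8 and C6, with C2 and C5 beside them. 76% into the stretch of the path in which the bonds change, the electronic energy at B3LYP-D3(BJ)/def2-SVP in the gas phase stands at 44.6 kcal/mol below the complex of the two partners; C2-C5 is 1.44 Å long (bond order 1.15), N8-C6 is 1.99 Å long (0.72).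

The point at 76% of that stretch is not the path's end: its energy stands 59.9 kcal/mol above the minimum at the product end of the path. The calculation gives a reaction energy that comes to -104.5 kcal/mol between the minima at the two ends of the path, in electronic energy at B3LYP-D3(BJ)/def2-SVP in the gas phase.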